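`CC[C:1]#[N+:4][CH2-:6].C[C:7]#[C:9]c1ccccc1F>>CC[C:1]1=[N:4][CH2:6][C:7](C)=[C:9]1c1ccccc1F`

`CC[C:1]#[N+:4][CH2-:6].C[C:7]#[C:9]c1cccc(F)c1>>CC[C:1]1=[N:4][CH2:6][C:7](C)=[C:9]1c1cccc(F)c1`

The two reactions shown share their class: either one, taken from left to right as drawn, is a 1,3-dipolar cycloaddition of a nitrile ylide to an alkyne.

The one change between the 2-fluorophenyl member and the 3-fluorophenyl member is the place of the fluorine on the phenyl ring. In the 2-fluorophenyl member it stands on the ring carbon next to the one bonded to C9, and in the 3-fluorophenyl member it stands one ring carbon along from there.

On the left-hand side of each reaction stand two molecules. One is the nitrile ylide, the same in both members: C1 carries an ethyl group and is triple-bonded to the positively charged N4, and N4 is bonded to C6, a methylene end with the negative charge. The other is the alkyne, with a methyl group on C7 and the fluorophenyl group on C9.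

On the right-hand side stands one molecule with no formal charges, a five-membered ring with one nitrogen in it.

The right-hand side has two new bonds, C1-C9 and C6-C7. Every pair of atoms bonded on the left-hand side is still bonded on the right-hand side. What is gone is the two triple bonds: C9-C7 is a double bond on the right-hand side, and so is the carbon-nitrogen bond.

C9 is one of the atoms that gains a new bond, and the phenyl ring sits directly on it on both sides. The carbon bearing the fluorine therefore lies two bonds from C9 in the 2-fluorophenyl member and three bonds from C9 in the 3-fluorophenyl member.

Lower means more negative or less positive, and a lower member is named only where the two differ by more than 1.0 kcal/mol; either member's reaction energy is a difference between the separate, relaxed molecules of the two sides: right-hand side less left-hand side; the four reaction energies are computed at B3LYP-D3(BJ)/def2-SVP for the gas phase; the four numbers rest on the structures optimised at B3LYP-D3(BJ)/def2-SVP, on which the harmonic frequencies are computed at the same level; the conditions behind a free energy are an ideal gas at 1 atm for each molecule, and 298.15 K; a product that is one molecule has less free motion than the two reactants had, and only the free energy counts that loss of entropy.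

In electronic energy, -91.3 kcal/mol is computed as the reaction energy of the 2-fluorophenyl member, -90.1 kcal/mol as that of the 3-fluorophenyl member, so that the 2-fluorophenyl member lies 1.2 kcal/mol lower.

In free energy the reaction energy of the 2-fluorophenyl member is -71.4 kcal/mol and that of the 3-fluorophenyl member -69.4 kcal/mol: the 2-fluorophenyl member is lower in reaction energy by 2.0 kcal/mol.

Run the 3-fluorophenyl member's reaction forwards and the 2-fluorophenyl member's backwards, on paper: the energy of that exchange is the 3-fluorophenyl member's reaction energy less the 2-fluorophenyl member's.

As the kind of energy changes, the 2-fluorophenyl member's reaction energy shifts by +19.9 kcal/mol, the 3-fluorophenyl member's by +20.7 kcal/mol; with its sign, the difference is +1.2 kcal/mol before and +2.0 kcal/mol after the change, 0.8 kcal/mol apart.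

From 187 reactions of this class 175 pairs were formed and counted: by size, reaction energies shift by 19.3 kcal/mol in the median and differences change by 0.4 kcal/mol; eight in ten differences change by no more than 0.8 kcal/mol; a lower member can be named in electronic energy in 99 pairs: in free energy the same member is lower in 82, the other in none, and the call is too close in 17; this pair was itself counted.

For a pair of the class that was not counted, the difference in electronic energy serves as the estimate in free energy, to within 0.8 kcal/mol eight times out of ten; the lower member stays the lower in 82 of 99 pairs that can be ranked; the 0.4 kcal/mol of a difference compares with 19.3 kcal/mol for a reaction energy on its own: at least double; what is measured is the change of the kind of energy, not the error of the harmonic treatment.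

The rule, applied to this pair, misses by 0.8 kcal/mol, within the 0.8 kcal/mol allowed; the ranking is the same both times: the 2-fluorophenyl member lies lower in electronic energy and in free energy.

How often such an estimate holds was counted on some computed cases of the class; for further cases it may hold less often.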